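I start with the drawing. `CC(=O)c1ccc([N+:1](=[CH2:2])[CH-:9]/[CH:4]=[CH:3]/C)cc1>>CC(=O)c1ccc([N:1]2[CH2:2][C@@H:3](C)[CH:4]=[CH:9]2)cc1`

N1 comes first. It carries the aryl ring, and that ring has an acetyl group para to N1. N1 also carries C2 and C9. C2 is a bare methylene end, joined to N1 by a double bond. N1 bears the formal plus charge. C9 bears the formal minus charge and one hydrogen. C9 is joined to C4, and C4 is joined to C3 by a double bond. C3 carries a methyl group and one hydrogen. So the chain runs C2, N1, C9, C4, C3, and its two ends are C2 and C3.

Now the right side. C2-C3 forms, and it is the one new bond. N1-C2 drops to a single bond. C4-C3 drops to a single bond. C9-C4 rises to a double bond. The product holds a five-membered ring with one nitrogen in it. In that product, N1 is bonded to the aryl ring, C2 and C9, and it bears no charge. C2 has two hydrogens and is bonded to N1 and C3. C3 is a stereocentre, with bonds to C2, C4, the methyl carbon and one hydrogen. C4 and C9 carry one hydrogen each. The aryl ring and its acetyl group are drawn alike on both sides.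

The step drawn here, read from left to right, is a 1,5-electrocyclisation of a C-vinyl azomethine ylide.

Along the path the bonds change in one stage.

I now walk that path from the reactant end. I need energies and bond orders for that. Here the level is B3LYP-D3(BJ)/def2-SVP in the gas phase, energies are told in electronic energy and a barrier is measured from the minimum at the reactant end of the path, save where something else is named. Charges are IAO charges and bond orders are Wiberg bond orders in the IAO basis.

The bond to watch is C2-C3. 1% of the way along the stretch of the path in which the bonds change, the electronic energy at B3LYP-D3(BJ)/def2-SVP in the gas phase lies 4.4 kcal/mol above the minimum at the reactant end of the path; C2-C3 measures 2.91 Å (bond order 0.21).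

Where does the transition state lie? The transition state is reached at 42% of the stretch of the path in which the bonds change.

How far has the bond change come there? Judged by how far the bond change has come at the transition state, 30% (under 40% early, over 60% late), the transition state is early; the per cent of the stretch says where it lies on the way, which is another measure.

How high is the barrier? The calculation gives an 8.1 kcal/mol barrier at B3LYP-D3(BJ)/def2-SVP in the gas phase, in electronic energy, above the minimum at the reactant end of the path. A second evaluation has a 7.8 kcal/mol barrier at ωB97M-V/def2-TZVP//B3LYP-D3(BJ)/def2-SVP in the gas phase, in electronic energy, above the minimum at the reactant end of the path.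

I go on with C2 and C3. 49% of the way along the stretch of the path in which the bonds change, the electronic energy at B3LYP-D3(BJ)/def2-SVP in the gas phase lies 7.6 kcal/mol above the minimum at the reactant end of the path; C2-C3 measures 2.42 Å (bond order 0.50). From the point at 49% of that stretch the energy has 52.6 kcal/mol yet to fall to the minimum at the product end of the path. The step has a -45.0 kcal/mol reaction energy at B3LYP-D3(BJ)/def2-SVP in the gas phase, in electronic energy, between the minima at the two ends of the path.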